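`C[C:6](C)(/[CH:8]=[CH:4]/c1c(F)c(F)c(F)c(F)c1F)[S:9][C:1]#[N:3]>>C[C:6](C)=[CH:8][C@@H:4](c1c(F)c(F)c(F)c(F)c1F)[N:3]=[C:1]=[S:9]`

`Cc1ccc(/[CH:4]=[CH:8]/[C:6](C)(C)[S:9][C:1]#[N:3])cc1>>Cc1ccc([C@H:4]([CH:8]=[C:6](C)C)[N:3]=[C:1]=[S:9])cc1`

As drawn, from left to right, either reaction is a [3,3]-sigmatropic rearrangement of an allylic cyanate or thiocyanate to an isocyanate or isothiocyanate.

The single change between the two structures is the aryl group on C4: a pentafluorophenyl ring in the pentafluorophenyl member, a 4-methylphenyl ring in the 4-methylphenyl member. The rest of the drawing is shared. Each reactant is an allylic thiocyanate. C6 carries two methyl groups and the sulfur S9; S9 is bonded to the cyano carbon C1, and C1 is triple-bonded to the nitrogen N3. C6 is also bonded to C8, and C8 is double-bonded to C4, which carries the aryl group and one hydrogen.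

In both reactions, N3-C4 forms and S9-C6 breaks. In the same step, C8-C4 drops to a single bond, C6-C8 rises to a double bond, C1-S9 rises to a double bond, and N3-C1 drops from a triple to a double bond. At the transition state the reacting atoms form a ring of six atoms: N3, C1, S9, C6, C8 and C4.

Note the position of the changed group: it sits directly on a reacting atom, C4, one end of the new bond N3-C4. In the pentafluorophenyl ring, fluorine occupies all five open positions; in the 4-methylphenyl ring, the methyl group stands para to C4.

Both products are allylic isothiocyanates. C4 bears the aryl group, a hydrogen and N3 of the isothiocyanate unit, and it is a stereocentre as drawn. C8 is double-bonded to C6, which keeps its two methyl groups.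

The geometries come from the gas phase for both media; no lower barrier is named where the two lie within 1.0 kcal/mol; the zero of both barriers is the reactant at its lowest located minimum; all barriers here are electronic energies from one level, B3LYP-D3(BJ)/def2-SVP.

In the gas phase, the pentafluorophenyl member has a barrier of 14.9 kcal/mol and the 4-methylphenyl member one of 13.3 kcal/mol: the two lie 1.6 kcal/mol apart, and the 4-methylphenyl member has the lower barrier.

The pentafluorophenyl member's barrier stands at 14.5 kcal/mol and the 4-methylphenyl member's at 12.3 kcal/mol in a conductor-like polarizable continuum model of toluene: the 4-methylphenyl member has the lower barrier, by 2.2 kcal/mol.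

Set against the gas phase, the conductor-like model of toluene moves the pentafluorophenyl member's barrier by -0.4 kcal/mol and the 4-methylphenyl member's by -1.0 kcal/mol; the gap, the 4-methylphenyl member's barrier less the pentafluorophenyl member's, goes from -1.6 kcal/mol to -2.2 kcal/mol: a move of 0.6 kcal/mol.

For the 212 pairs counted in this class, which 155 reactions make up, by size, the median move is 0.6 kcal/mol for a barrier and 0.4 kcal/mol for a gap, and eight gaps of ten move by 1.0 kcal/mol or less; of the 144 pairs with a called gap in the gas phase the order is the same in the conductor-like model of toluene for 140, the other way round for none and too close to call for 4; this pair is one of those counted.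

When a further pair of the class is taken up, the gap in the gas phase stands for the gap in the conductor-like model of toluene, give or take 1.0 kcal/mol in eight cases of ten; a single barrier moves further, though by less than twice as much: 0.6 kcal/mol in the median against 0.4 kcal/mol; how true the continuum model is lies outside these numbers.

With 0.6 kcal/mol, the move of this pair's gap lies within the allowance of 1.0 kcal/mol; the pair's order holds: the 4-methylphenyl member has the lower barrier in the gas phase and in the conductor-like model of toluene.

How often such an estimate holds was counted on some computed cases of the class; for further cases it may hold less often.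

With the geometries unchanged, a better level, ωB97M-V/def2-TZVP, gives gas-phase barriers of 24.1 kcal/mol for the pentafluorophenyl member and 22.2 kcal/mol for the 4-methylphenyl member.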